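Start at the reacting atoms of `N#Cc1ccc(/[N:8]=[CH:1]/[O:7][c:5]2ccccc2)cc1>>N#Cc1ccc([N:8]([CH:1]=[O:7])[c:5]2ccccc2)cc1`: N8 carries a benzene ring with a cyano group at the para position, C1 carries one hydrogen, and O7 links C1 to C5, a ring carbon of a phenyl group with no other substituent. As drawn, from left to right, this step is a Chapman rearrangement. The molecule on the left is an imidate: C1 is double-bonded to N8 and single-bonded to O7, and the atoms O7, C1 and N8 form a short chain with C5 attached at its oxygen end. The molecule on the right is a formamide, whose nitrogen N8 bears three carbons: C1, C5 and the ring carbon of the cyano-substituted ring. The two molecules are isomers. C5 passes from O7 to N8: C5-O7 breaks and C5-N8 forms. C1-N8 drops to a single bond, and O7-C1 rises to a double bond. O7 ends with C1 as its one neighbour, a carbonyl oxygen. The ring carbons on either side of C5 carry hydrogen alone, and so do those on either side of the ring carbon that holds N8. With its hydrogen, C1 and O7 make up a formyl group on the nitrogen of the product. No structure was relaxed in a solvent model: each such model acts on the gas-phase geometries as they are; barriers are told in electronic energy, at B3LYP-D3(BJ)/def2-SVP; the zero of every barrier is the reactant at its lowest located minimum. In the gas phase this step's barrier is 45.0 kcal/mol; in a conductor-like polarizable continuum model of toluene it is 44.3 kcal/mol: the change of medium shifts the barrier by -0.7 kcal/mol. Among the steps counted for the class, 151 in all, a median shift of -1.1 kcal/mol is found, and a span of -1.9 kcal/mol to -0.6 kcal/mol for eight of ten; this step belongs to those counted and lies within that span. Turning to a further step of this class, the class's rule gives that step's barrier in the conductor-like model of toluene as the one in the gas phase less 1.1 kcal/mol; the margin on that is 0.8 kcal/mol (so far does the span reach from its median); the margin speaks of the shift alone and leaves open whether the continuum model is right; at 0.8 kcal/mol the margin is over half of the median's 1.1 kcal/mol: the rule says which way the barrier shifts rather than how far. Taking this step as the case, 45.0 kcal/mol less 1.1 kcal/mol is 43.9 kcal/mol; computed in the conductor-like model of toluene, the barrier is 44.3 kcal/mol, so that 0.4 kcal/mol lies between the two, inside the margin; with nothing taken off the gap would be 0.7 kcal/mol.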